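How high is the barrier we have to climb here? We turn to the board and draw the molecule: `C(SCCOc1cc2c(cc1)c(C)cc(=O)o2)([N:2]1[CH2:4][CH2:7][N:6]([CH2:5][CH2:3]1)[CH:1]1CC1)=S`. We see a coumarin whose ether chain ends at a sulfur, and the dithiocarbamate carbon on that sulfur is bonded to N2. The six-membered ring runs N2-C3-C5-N6-C7-C4 and closes back on N2, and N6 carries the cyclopropyl ring through C1. We take the moving part as C4-C7-N6-C5-C3-N2.

The motion is a piperazine ring leaving its chair. The chair is the one in which C1 on N6 is equatorial, and a chair stands at the start and a boat-like form at the end. The source of both energies and geometries is OrbMol v2, which is a neural network potential.

The forecaster began from a saturated six-membered carbocycle as a baseline, with its climb out of the chair and a twist form well above the chair. It reasoned that the dithiocarbamate group pulled the electrons of N2 into the thiocarbonyl, leaving that end of the ring already flattened, which should trim both the barrier and the twist energy a little. The sulfur and side chain, pressed against the equatorial hydrogens on C3 and C4, were judged a roughly constant strain that might ease slightly in the twist form. N6 was taken to stay pyramidal but adaptable, with C1 sitting outward in the boat-like form, clear of flagpole contact. The shorter carbon–nitrogen bonds were thought to add some eclipsing strain, offset by nitrogen having one substituent fewer. The coumarin and the ether chain were set aside as too distant to matter. The forecaster therefore settled on a barrier a little under the carbocyclic value and an end point clearly above the start.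

Barriers count from the starting form, as gas-phase electronic energy, except where stated. We read off a barrier of 6.5 kcal/mol in electronic energy. The barrier comes from one starting conformer. Next to it on the board we write 6.7 kcal/mol as the free energy of activation at 298 K (low modes treated after Grimme) and a return barrier of 1.5 kcal/mol in electronic energy. Counted from the start, the final form is 5.0 kcal/mol higher in electronic energy. In free energy at 298 K the end lies at 4.9 kcal/mol against the start. The potential approximates ωB97M-V with def2-TZVPD. In the chair the ring's puckering amplitude is 0.56 Å, at the transition state 0.65 Å, in the boat-like form 0.74 Å. The total of the bond angles around N2 reads 360° in the transition structure, against about 360° in the chair and about 360° in the boat-like form. The total of the bond angles around N6 moves from about 335° through 333° in the transition state to about 340°. This is the first leg of a ring inversion; the way on to the other chair was not computed. The forecast of 9.5 kcal/mol for the barrier in electronic energy turned out 3.0 kcal/mol too high. The forecast of 5.0 kcal/mol for end minus start in electronic energy met the computed value.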